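I start with the groups in the drawing: `FC(F)(F)[C:1]#[N+:7][O-:3].CSC1=CC(=O)[CH:4]=[CH:5]C1=O>>CSC1=CC(=O)[C@@H:4]2[C:1](C(F)(F)F)=[N:7][O:3][C@@H:5]2C1=O`. C1 carries the trifluoromethyl group and is bound to N7, and N7 is bound to O3. C4 and C5 are the two ring carbons of one double bond, each with a hydrogen. Each of the two sits next to a ring carbonyl group. The methylthio group stands on the other double bond of that six-membered ring, on neither reacting carbon.

Now the bonds. C1-C4 forms. O3-C5 forms. C4-C5 drops to a single bond. C1-N7 is drawn triple on the left and double on the right. The step drawn here, read from left to right, is a 1,3-dipolar cycloaddition of a nitrile oxide to an alkene.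

I want the height of this step. The saddle point and the minima on both sides come from one optimisation at B3LYP-D3(BJ)/def2-SVP. At the saddle point the reacting atoms form a ring of five atoms. Every other level is a single point on those structures. Two questions are open. How high is the barrier at each level? How far does each level stand from the geometry's own?

Here the level is B3LYP-D3(BJ)/def2-SVP in the gas phase, energies are told in electronic energy and a barrier is measured from the separated molecules, save where something else is named. The calculation gives a barrier of 4.9 kcal/mol at B3LYP-D3(BJ)/def2-SVP in the gas phase, in electronic energy, above the separated molecules. For the whole step I note a -38.6 kcal/mol reaction energy at B3LYP-D3(BJ)/def2-SVP in the gas phase, in electronic energy, between the separate, relaxed molecules of the two sides.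

I keep the basis set and change the functional. On those geometries I get a barrier of 13.0 kcal/mol at B3LYP/def2-SVP//B3LYP-D3(BJ)/def2-SVP in the gas phase, in electronic energy, above the separated molecules. Its companion for the whole step is a -31.4 kcal/mol reaction energy at B3LYP/def2-SVP//B3LYP-D3(BJ)/def2-SVP in the gas phase, in electronic energy, between the separate, relaxed molecules of the two sides. In electronic energy in the gas phase, the change from B3LYP-D3(BJ)/def2-SVP to B3LYP/def2-SVP//B3LYP-D3(BJ)/def2-SVP raises the barrier, counted from the separated molecules, by 8.1 kcal/mol.

Another functional comes now. Here I find a barrier of 5.1 kcal/mol at PBE0-D3(BJ)/def2-SVP//B3LYP-D3(BJ)/def2-SVP in the gas phase, in electronic energy, above the separated molecules. The whole step comes out with a -45.1 kcal/mol reaction energy at PBE0-D3(BJ)/def2-SVP//B3LYP-D3(BJ)/def2-SVP in the gas phase, in electronic energy, between the separate, relaxed molecules of the two sides. In electronic energy in the gas phase, the change from B3LYP-D3(BJ)/def2-SVP to PBE0-D3(BJ)/def2-SVP//B3LYP-D3(BJ)/def2-SVP moves the barrier, counted from the separated molecules, by 0.2 kcal/mol: the two values count as about the same.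

Now I return to the geometry's functional and change the basis set. On the same geometries there is a barrier of 3.6 kcal/mol at B3LYP-D3(BJ)/6-31G(d)//B3LYP-D3(BJ)/def2-SVP in the gas phase, in electronic energy, above the separated molecules. Beside it stands a -41.9 kcal/mol reaction energy at B3LYP-D3(BJ)/6-31G(d)//B3LYP-D3(BJ)/def2-SVP in the gas phase, in electronic energy, between the separate, relaxed molecules of the two sides. In electronic energy in the gas phase, the change from B3LYP-D3(BJ)/def2-SVP to B3LYP-D3(BJ)/6-31G(d)//B3LYP-D3(BJ)/def2-SVP lowers the barrier, counted from the separated molecules, by 1.3 kcal/mol.

One more basis set. This calculation returns a barrier of 8.8 kcal/mol at B3LYP-D3(BJ)/def2-TZVP//B3LYP-D3(BJ)/def2-SVP in the gas phase, in electronic energy, above the separated molecules. The step as a whole carries a -33.7 kcal/mol reaction energy at B3LYP-D3(BJ)/def2-TZVP//B3LYP-D3(BJ)/def2-SVP in the gas phase, in electronic energy, between the separate, relaxed molecules of the two sides. In electronic energy in the gas phase, the change from B3LYP-D3(BJ)/def2-SVP to B3LYP-D3(BJ)/def2-TZVP//B3LYP-D3(BJ)/def2-SVP raises the barrier, counted from the separated molecules, by 3.9 kcal/mol.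

One level remains. I read off a barrier of 13.1 kcal/mol at M06-2X/def2-TZVP//B3LYP-D3(BJ)/def2-SVP in the gas phase, in electronic energy, above the separated molecules. With it comes a -42.3 kcal/mol reaction energy at M06-2X/def2-TZVP//B3LYP-D3(BJ)/def2-SVP in the gas phase, in electronic energy, between the separate, relaxed molecules of the two sides. In electronic energy in the gas phase, the change from B3LYP-D3(BJ)/def2-SVP to M06-2X/def2-TZVP//B3LYP-D3(BJ)/def2-SVP raises the barrier, counted from the separated molecules, by 8.2 kcal/mol.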